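The reactant `C/[N:8]=[N:1]/[C:6](=O)[CH:5](C)[CH3:4]` is an acyl diazene. The carbonyl carbon C6 carries on one side the azo unit, with N1 bonded to C6 and N8 bearing a methyl group, and on the other side an isopropyl group whose central carbon is C5. One of the two methyl carbons on C5 is C4, and H4 is one of its hydrogens. With labels the reaction is `C/[N:8]=[N:1]/[C:6](=O)[CH:5](C)[CH3:4]>>C[CH:5]=[CH2:4].C[NH:8][N:1]=[C:6]=O`, and the products are propene, `[CH2:4]=[CH:5]C`, and the isocyanate `C[NH:8][N:1]=[C:6]=O`. Counting round from H4 through C4, C5, C6, N1 and N8 gives a ring of six reacting atoms. Within it N8-H4 forms. C4-H4 breaks, and C5-C6 breaks. C5-C4 rises to a double bond, C6-N1 rises to a double bond, and N1-N8 drops to a single bond.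

What would one expect from these structures alone? The forecaster reasoned that a hydrogen transfer through such a ring is costly in a neutral closed-shell molecule, since the bond from carbon to hydrogen should stretch before the new bond gives anything back. It reasoned further that a nitrogen acceptor, the place of C5-C6 next to the carbonyl and azo groups, and the release of two stable fragments should ease the climb. On sequence, the forecaster argued that C4-H4 would lengthen before N8-H4 forms, since N8 should not be placed to accept the hydrogen until the ring closes. The forecaster judged that bond making and bond breaking would be balanced and that the thermodynamics should lean neither way, so the transition state was expected to be central. A single passage through one transition state, with no hidden intermediate, was expected.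

Two conventions are needed for the walk along the path. For the energies, unless something else is named, an energy here is an electronic energy at B3LYP-D3(BJ)/def2-SVP in the gas phase, and a barrier is counted from the minimum at the reactant end of the path. For the bonds, the bond orders are of Wiberg's kind, in the IAO basis and the charges are IAO charges.

The place to look on the reactant side of the path is the gap between N8 and H4, set against the two bonds that are to break. The calculation gives this situation there: 25% into the stretch of the path in which the bonds change, the electronic energy at B3LYP-D3(BJ)/def2-SVP in the gas phase stands at 23.5 kcal/mol above the minimum at the reactant end of the path; N8-H4 is 1.71 Å long (bond order 0.10), C4-H4 is 1.10 Å long (0.85), C5-C6 is 1.61 Å long (0.87).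

The next thing to look at is where H4 stands between its two partners at the top of the profile, and what remains of C5-C6 there. According to the calculation, 54% into that stretch the energy stands at 41.7 kcal/mol; N8-H4 is 1.15 Å long (bond order 0.61), C4-H4 is 1.49 Å long (0.30), C5-C6 is 1.82 Å long (0.57). Where does the transition state lie? In the calculation, the transition state comes at 54% of the stretch of the path in which the bonds change.

For the height of the climb the calculation gives a barrier of 41.7 kcal/mol in electronic energy above the minimum at the reactant end of the path at B3LYP-D3(BJ)/def2-SVP in the gas phase. On the same geometries the second level gives a barrier of 53.4 kcal/mol in electronic energy above the minimum at the reactant end of the path at ωB97M-V/def2-TZVP//B3LYP-D3(BJ)/def2-SVP in the gas phase. Against the path's own figure, the blind forecast of 32.0 kcal/mol for the barrier in electronic energy above the minimum at the reactant end of the path at B3LYP-D3(BJ)/def2-SVP in the gas phase came out 9.7 kcal/mol too low.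

On the position of the saddle point, the blind forecast that the transition state would be central does not hold: judged by how far the bond changes have come, the transition state is late. On the sequence of the two bonds to H4, the forecast that C4-H4 would change before N8-H4 along the path stays open: the calculation does not settle it. As for the shape of the path, the forecast that the path would run in one stage holds: the path has a single stage.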